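Question: for the addition of `CC[C:4](C)=[N+:3]=[N-:6]` to `FC(F)(F)[C:9]#[CH:2]`, follow the bond changes along the computed path and state where the top of the climb lies and how high it is.

Answer. At the reactant end there are two separate molecules. In the diazo compound, C4 bears a methyl and an ethyl group and is drawn with a double bond to N3; N3 carries the formal positive charge and N6, the terminal nitrogen, the formal negative charge. In the alkyne, C9 bears the trifluoromethyl group and C2 bears the hydrogen, with a triple bond drawn between them. The product is `CC[C@@:4]1(C)[N:3]=[N:6][CH:2]=[C:9]1C(F)(F)F`, a ring of five atoms as drawn, in which C4 has become a stereocentre with four different neighbours.

Reading the two sides against each other gives the list of changes. C4-C9 forms and N6-C2 forms. C4-N3 drops to a single bond. C9-C2 is drawn triple in the alkyne and double in the product. At the transition state the reacting atoms C4, N3, N6, C2 and C9 form a ring of five atoms.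

Three questions are open. Where do the atoms stand at the start of the stretch in which the bonds change? Where on that stretch is the transition state, and what does it cost? Which of the two new bonds has come further there?

Two conventions are needed. On energies: unless something else is named, an energy here is an electronic energy at B3LYP-D3(BJ)/def2-SVP in the gas phase, and a barrier is counted from the complex of the two partners. On bonding: bond orders are Wiberg bond orders in the IAO basis and charges are IAO charges.

The thing to look at near the start is the pair of gaps between the carbon ends of the alkyne and the two ends of the diazo unit. In the calculation, 1% into the stretch of the path in which the bonds change, the electronic energy at B3LYP-D3(BJ)/def2-SVP in the gas phase stands at 4.6 kcal/mol above the complex of the two partners; C4-C9 is 2.73 Å long (bond order 0.06), N6-C2 is 2.63 Å long (0.07).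

Next comes the position of the top. According to the computed path, the transition state comes at 34% of the stretch of the path in which the bonds change. Measured on the bonds, judged by how far the bond changes have come, the transition state is early. As for the two new bonds, at the transition state, C4-C9 and N6-C2 are about equally far along.

Now the height. The path's own top corresponds to a barrier of 9.5 kcal/mol in electronic energy above the complex of the two partners at B3LYP-D3(BJ)/def2-SVP in the gas phase. A single-point energy on the same geometries yields a barrier of 11.0 kcal/mol in electronic energy above the complex of the two partners at ωB97M-V/def2-TZVP//B3LYP-D3(BJ)/def2-SVP in the gas phase.

Does any pause separate the bond changes beyond the top? The computed bond orders show that along the path the bonds change in one stage.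

What remains is the product end, where the same two contacts are to be inspected as ring bonds. There, 96% into the stretch of the path in which the bonds change, the electronic energy at B3LYP-D3(BJ)/def2-SVP in the gas phase stands at 41.4 kcal/mol below the complex of the two partners; C4-C9 is 1.64 Å long (bond order 0.93), N6-C2 is 1.54 Å long (1.00).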